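`CN(C)C(=O)[C@@]1(C)C[C@@H:5]2[CH:9]=[CH:8][C@H:1]1[C:2](=O)[O:6]2`

Where on its path does the saddle point of this step lie, and where does that place the step among others of its class? The bonds that have to be broken are C1-C2 and C5-O6, in the reaction `CN(C)C(=O)[C@@]1(C)C[C@@H:5]2[CH:9]=[CH:8][C@H:1]1[C:2](=O)[O:6]2>>O=[C:2]=[O:6].CN(C)C(=O)[C@@]1(C)C[CH:5]=[CH:9][CH:8]=[CH:1]1`. The step drawn here, read from left to right, is a retro-Diels-Alder loss of carbon dioxide from the bicyclic adduct of a 2-pyrone and an alkene.

The reactant `CN(C)C(=O)[C@@]1(C)C[C@@H:5]2[CH:9]=[CH:8][C@H:1]1[C:2](=O)[O:6]2` is a bicyclic lactone. Its carbocycle is a six-membered ring holding one carbon-carbon double bond, and a lactone bridge of one carbonyl carbon and one ring oxygen spans that ring. C1 and C5 are the bridgehead carbons, each bearing one hydrogen. Three links join them: the lactone link through C2 and O6, the alkene link through C8 and C9, and a saturated link of two carbons. C1 carries C2, the carbonyl carbon of the lactone, and C8 of the alkene, and its third carbon neighbour is a quaternary carbon bearing a methyl group and a dimethylamide group. C5 carries the ring oxygen O6 and C9 of the alkene, and its third carbon neighbour is a methylene group. That methylene group is bonded to the quaternary carbon, and this bond completes the carbocycle. The methyl and dimethylamide groups thus stand on the carbon next to C1, and the carbon next to C5 on that link bears hydrogens alone.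

When C1-C2 breaks, C2 leaves C1; when C5-O6 breaks, O6 leaves C5. C2 and O6 stay bonded to each other and depart as carbon dioxide, `O=[C:2]=[O:6]`, in which O6-C2 rises to a double bond. In the six-membered ring, C1-C8 rises to a double bond, C9-C5 rises to a double bond, and C8-C9 drops to a single bond. No new connection between atoms is made: each of these changes lies on a connection present in the reactant. The other product is `CN(C)C(=O)[C@]1(C)[CH:1]=[CH:8][CH:9]=[CH:5]C1`, a cyclohexadiene whose double bonds are C1-C8 and C9-C5, joined through C8-C9. The quaternary carbon, with its methyl and dimethylamide groups, now stands next to the double bond at C1, and the methylene group stands next to the double bond at C5.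

Counted from the minimum at the reactant end of the path, the energies are electronic, at B3LYP-D3(BJ)/def2-SVP in the gas phase; how far a bond has come is measured by the share made of its change in Wiberg bond order from end to end of the path. The barrier comes to 30.5 kcal/mol, the reaction energy to -10.2 kcal/mol. At the saddle point C1-C2 measures 1.76 Å (bond order 0.61) and C5-O6 measures 2.23 Å (bond order 0.25). 53%: so far, on the mean, the two breaking bonds have come at the saddle point; over 246 steps of the class, computed alike, the median is 54%, and the middle eight tenths run from 53% to 55%: this step lies at the lower edge of that span, within a point of its end. These steps split at their median reaction energy, -9.5 kcal/mol: the more downhill half has its saddle points at a median of 54%, the other half at 54%: within a point of each other: in this class the two halves do not part; this step is of the more downhill half. The 167 classes computed alike, cut in three by their median reaction energies: in the most downhill third (-107.9 kcal/mol to -35.0 kcal/mol) the classes' saddle points lie at a median of 26%, in the middle third at 39%, in the third at the uphill end (-7.8 kcal/mol to +38.4 kcal/mol) at 51%; this step's class, at -9.5 kcal/mol, is of the middle third; for related steps textbooks know this direction, the more downhill the earlier the saddle point, as the Hammond postulate. Over the steps of this step's class the bond in C1-C2's place is the further along at the saddle point in 0 of every 100, the one in C5-O6's place in 100; in 0 the two are level or no call can be made; in this step C5-O6 is the further along. A next step of this step's class has one point to allow for around the class's median: eight of ten or more of its steps keep within that.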